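In `C[CH:8]1O[C:9](N)=[N:3][C:2]1=O>>C[CH:8]1O[C:9]1(N)[N:3]=[C:2]=O`, C8 of the reactant bears a methyl group, a hydrogen and the ring oxygen; C9 bears an amino group and the same ring oxygen; and C2 is a carbonyl carbon. The reactant is a five-membered ring of C8, the ring oxygen, C9, N3 and C2, with C9 doubly bonded to N3, and C2 singly bonded to N3 and to C8. The amino group, the carbonyl oxygen and the methyl group all stand outside this ring. Round the ring, C8 reaches C9 through the ring oxygen on one path and through C2 and N3 on the other. The step turns this one molecule into an isomer. Steps of two public data sets, computed anew, with the same pattern of forming, breaking and order-changing bonds between the same elements make up its class. C8-C9 forms, joining the two carbons that flank the ring oxygen. C8-C2 breaks, which opens the five-membered ring and parts the carbonyl carbon from C8. C2-N3 rises to a double bond, and C9-N3 drops to a single bond. Seen from C8, one carbon partner is exchanged for another: C2 gives way to C9, two atoms along the chain C2-N3-C9. At the saddle point the reacting atoms C8, C9, N3 and C2 form a ring of four atoms. New in the product `C[CH:8]1O[C:9]1(N)[N:3]=[C:2]=O` is a three-membered oxirane ring of C8, C9 and the oxygen, with C9 now bearing both the amino group and N3. Also new is an isocyanate group, made up of N3, C2 and the carbonyl oxygen and attached to the three-membered ring through N3. Both barriers are electronic energies in the gas phase, counted from the minimum at the reactant end of the path, on geometries from B3LYP-D3(BJ)/def2-SVP. This step's barrier is 76.9 kcal/mol at B3LYP/def2-SVP and 76.7 kcal/mol at B3LYP-D3(BJ)/def2-SVP: it moves by -0.2 kcal/mol. Among the 135 steps of its class computed alike the median move is -0.6 kcal/mol; between -1.4 kcal/mol and +0.3 kcal/mol lie eight of ten: this step lies inside that span. What to allow for on a next step of this class computed alike: 0.9 kcal/mol around the barrier at B3LYP/def2-SVP with the class's median added, as in eight of ten or more of these steps. For this step the sum is 76.3 kcal/mol and the barrier at B3LYP-D3(BJ)/def2-SVP 76.7 kcal/mol: 0.4 kcal/mol apart, within the allowance; without the median added the miss is 0.2 kcal/mol; this step is one of the 135 steps counted.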